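Start with what the forecaster could see: the two structures, the four bonds that change, the level and the medium. It could see no energy and no distance from the calculation. Here is the reaction you have in front of you: `[H]/N=[C:9](\C[C:5](=O)[NH2:7])[CH:6]=O>>[H]/N=[C:9](\C[C:5](=O)[CH:6]=O)[NH2:7]`.

Read the left side with care. C9 carries the imine nitrogen, the formyl carbon C6 and the methylene. C5 stands on the other side of that methylene and carries the carbonyl oxygen and the amino nitrogen N7. What happens? C9-C6 breaks and C5-N7 breaks, while C5-C6 forms and C9-N7 forms. The formyl group and the amino group trade places between C5 and C9, and on the right C9 holds both nitrogens. The reacting atoms C9, C6, C5 and N7 form a ring of four atoms at the transition state.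

What did the forecaster make of that? It reasoned that two migrations at once would be costly. N7 would have to give up its amide character to attack C9. The forecaster argued that the formyl group would leave C9 poorly. The small ring should also force the partial bonds to stay long. The forecaster judged that nothing here would make the exchange cheap. It expected a barrier typical of constrained group exchanges.

And the geometry? The forecaster assumed an exchange that would be roughly thermoneutral, with both groups moving in synchrony. It expected C9-C6 to be stretched and C9-N7 to stay long. The forecaster reasoned that C9-N7 would be slightly shorter than C9-C6, since carbon-nitrogen bonds should be intrinsically shorter. The forecaster concluded that the transition state would be central.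

Now to the calculation, and to the height of the climb. Unless something else is named, an energy here is an electronic energy at M06-2X/def2-TZVP on geometries from B3LYP-D3(BJ)/def2-SVP in the gas phase, and a barrier is counted from the minimum at the reactant end of the path. On the geometries optimised at B3LYP-D3(BJ)/def2-SVP, the saddle point's and those of the minima on both sides, the barrier in electronic energy above the minimum at the reactant end of the path in the gas phase comes to 89.0 kcal/mol at B3LYP-D3(BJ)/def2-SVP, 92.0 kcal/mol at ωB97M-V/def2-TZVP and 92.8 kcal/mol at M06-2X/def2-TZVP. The blind forecast of 55.0 kcal/mol for the barrier in electronic energy above the minimum at the reactant end of the path at M06-2X/def2-TZVP//B3LYP-D3(BJ)/def2-SVP in the gas phase was 37.8 kcal/mol too low.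

You can now walk round the ring of four atoms, bond by bond. Begin at C9, where the formyl carbon leaves. The calculation has C9-C6 measuring 1.51 Å at the reactant end of the path, then C9-C6 measuring 2.10 Å at the transition state. The forecast of 2.05 Å for C9-C6 was 0.05 Å too short, which counts as a hit.

Stay at C9 and look at the incoming nitrogen. The optimised structures give C9-N7 measuring 1.37 Å at the product end of the path against C9-N7 measuring 1.51 Å at the transition state. The forecast of 1.95 Å for C9-N7 was 0.44 Å too long.

Move on to C5. Here you find C5-N7 measuring 1.36 Å at the reactant end of the path and C5-N7 measuring 1.57 Å at the transition state. Its other bond comes with C5-C6 measuring 2.41 Å and C5-C6 measuring 1.54 Å at the product end of the path.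

What does the motion over the top look like? The structure there carries a single imaginary frequency of 319i cm-1. C9-C6 makes up 74% of the stretching of the four forming and breaking bonds in the imaginary mode, and C5-C6 makes up 24% of the stretching of the four forming and breaking bonds in the imaginary mode.

How far has each bond come? Charges are IAO charges and bond orders are Wiberg bond orders in the IAO basis, at B3LYP-D3(BJ)/def2-SVP. The bond order of C9-N7 at the transition state, 0.85, is larger than that of C5-C6, 0.17, and the bond order of C9-C6 at the transition state, 0.32, is smaller than that of C5-N7, 0.77. Scaled to the whole change, C9-N7 has covered 72% of the way to its product bond order at the transition state, and C9-C6 has covered 67% of the way to its product bond order. For the other pair, C5-C6 has covered 18% of the way to its product bond order, and C5-N7 has covered 37% of the way to its product bond order. The forecaster's assumption that both groups would move in synchrony does not hold.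

What about the sequence? Along the path C9-N7 changes before C9-C6, and along the path C5-N7 lags behind C9-N7. The path has a single stage. The four forming and breaking bonds have made 48% of their change in bond order on average at the transition state, with a synchronicity of 0.71 at the transition state.

Where does that leave the saddle point between the two ends? The blind forecast that the transition state would be central holds: the saddle point is central.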